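`c1ccc([C:5]#[N+:2][CH2-:8])cc1.c1cc([C:9]#[CH:7])co1`

A phenyl ring sits on C5 of one reactant and a furan ring sits on C9 of the other, in the reaction as drawn: `c1ccc([C:5]#[N+:2][CH2-:8])cc1.c1cc([C:9]#[CH:7])co1>>c1ccc([C:5]2=[N:2][CH2:8][C:9](c3ccoc3)=[CH:7]2)cc1`. As drawn, from left to right, this step is a 1,3-dipolar cycloaddition of a nitrile ylide to an alkyne.

In the ylide, three heavy atoms run in a line of bonds from C5 through N2 to C8. C5 is triply bonded to N2, N2 carries a formal positive charge, and the methylene carbon C8 carries a formal negative charge along with its two hydrogens. The alkyne is a terminal one: C7 holds a single hydrogen, and C7-C9 is the triple bond. The furan ring is attached to C9 through a ring carbon that has no bond to the ring oxygen.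

The product is one neutral molecule built around a five-membered ring of C5, N2, C8, C9 and C7. Two bonds form, C5-C7 and C8-C9, and the drawing shows none breaking. The new C5-C7 bond ties the phenyl-bearing carbon to the hydrogen-bearing end of the alkyne, and the new C8-C9 bond ties the methylene carbon to the furan-bearing end. C7-C9 is a double bond in the product, and the nitrogen now has a double bond to C5 in place of the triple bond. The formal charges of the ylide are gone from the drawing. Inside the ring, C7 and its hydrogen stand between the two carbons that bear the phenyl and furan rings, and the methylene group stands between the nitrogen and C9.

All energies are electronic energies in the gas phase; one set of geometries, optimised at B3LYP-D3(BJ)/def2-SVP, serves both levels; reaction energies are differences between the separate, relaxed molecules of the two sides. At B3LYP/def2-SVP this step's reaction energy is -88.0 kcal/mol; at B3LYP-D3(BJ)/def2-SVP it is -95.0 kcal/mol: the reaction energy shifts by -7.0 kcal/mol. Among the 296 steps counted for this class, the median shift is -7.3 kcal/mol, with eight of ten between -9.4 kcal/mol and -5.8 kcal/mol; this step is among those counted and lies inside that span. As to a further step of the class, take 7.3 kcal/mol off the value at B3LYP/def2-SVP, and the result estimates that step's reaction energy at B3LYP-D3(BJ)/def2-SVP, usually to within 2.1 kcal/mol, that span's farthest reach from its median; that margin is on the change of level alone. On this step: -88.0 kcal/mol less 7.3 kcal/mol gives -95.3 kcal/mol; at B3LYP-D3(BJ)/def2-SVP the calculation gives -95.0 kcal/mol, a gap of 0.3 kcal/mol, inside the margin.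

How often such an estimate holds was counted on some computed cases of the class; for further cases it may hold less often.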